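The reactant `N#C[C:2]1([N+:4](=[O:5])[O-:3])CCC[CH2:6]1` is built on a ring of five carbon atoms. One ring carbon, C2, carries two groups, a cyano group and a nitro group, whose nitrogen N4 is bonded to O3 and O5. The neighbouring ring carbon, C6, bears the hydrogen H6. The step as drawn is `N#C[C:2]1([N+:4](=[O:5])[O-:3])CCC[CH2:6]1>>N#C[C:2]1=[CH:6]CCC1.[N:4](=[O:5])[OH:3]`. As drawn, from left to right, this step is a five-centre loss of nitrous acid from a nitroalkane. Reading across the arrow, C2-N4 breaks and H6-C6 breaks, while H6-O3 forms. C6-C2 rises to a double bond, and the ring stays closed and keeps its cyano group on C2. The three atoms N4, O3 and O5 leave the ring together with H6 as the second product, `O=NO`.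

The drawing alone gives no height for the saddle point between these structures. How high does it stand? Does it carry one number or several, as the kind of energy and the starting point of the count change?

Throughout, energies are given in electronic energy at ωB97M-V/def2-TZVP//B3LYP-D3(BJ)/def2-SVP in the gas phase and a barrier is counted from the reactant at its lowest located minimum, unless something else is named. On that footing the calculation places the saddle point at a barrier of 42.6 kcal/mol above the reactant at its lowest located minimum, in electronic energy at ωB97M-V/def2-TZVP//B3LYP-D3(BJ)/def2-SVP in the gas phase. The first correction to this bare figure is the zero-point term, which leads to a barrier of 37.8 kcal/mol above the reactant at its lowest located minimum, in electronic energy with zero-point energy at ωB97M-V/def2-TZVP//B3LYP-D3(BJ)/def2-SVP in the gas phase. The enthalpy of activation is the difference in enthalpy between the transition state and the reactant. For this step the saddle point stands at a barrier of 37.8 kcal/mol above the reactant at its lowest located minimum, in enthalpy at ωB97M-V/def2-TZVP//B3LYP-D3(BJ)/def2-SVP in the gas phase. Free energy comes next, with a barrier of 38.1 kcal/mol above the reactant at its lowest located minimum, in free energy (harmonic, 1 atm) at ωB97M-V/def2-TZVP//B3LYP-D3(BJ)/def2-SVP in the gas phase. A different treatment of the low modes brings a barrier of 37.6 kcal/mol above the reactant at its lowest located minimum, in free energy (low modes after Grimme, 1 atm) at ωB97M-V/def2-TZVP//B3LYP-D3(BJ)/def2-SVP in the gas phase. The change of standard state then yields a barrier of 38.1 kcal/mol above the reactant at its lowest located minimum, in free energy (harmonic, 1 M) at ωB97M-V/def2-TZVP//B3LYP-D3(BJ)/def2-SVP in the gas phase. Applied to the treated low modes, the same change yields a barrier of 37.6 kcal/mol above the reactant at its lowest located minimum, in free energy (low modes after Grimme, 1 M) at ωB97M-V/def2-TZVP//B3LYP-D3(BJ)/def2-SVP in the gas phase.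

From where is the count made? Each figure so far starts from the reactant at its lowest located minimum. The path also has a starting point of its own, and from there the calculation finds a barrier of 42.6 kcal/mol above the minimum at the reactant end of the path, in electronic energy at ωB97M-V/def2-TZVP//B3LYP-D3(BJ)/def2-SVP in the gas phase.

Where does the step lead? The step shows a reaction energy that comes to 7.4 kcal/mol between the minima at the two ends of the path, in electronic energy at ωB97M-V/def2-TZVP//B3LYP-D3(BJ)/def2-SVP in the gas phase. The calculation also yields a reaction energy that comes to 10.3 kcal/mol between the minima at the two ends of the path, in electronic energy at B3LYP-D3(BJ)/def2-SVP in the gas phase.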